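The chloro member: `C[C:8]1=[C:2](C)[C@@H:3](Cl)[C:7]1=O>>C[C:8](/[C:2](C)=[CH:3]/Cl)=[C:7]=O`. The fluoro member: `C[C:8]1=[C:2](C)[C@@H:3](F)[C:7]1=O>>C[C:8](/[C:2](C)=[CH:3]/F)=[C:7]=O`. Taken from left to right as drawn, each of the two reactions is an electrocyclic ring opening of a cyclobutenone to a vinylketene.

The chloro member and the fluoro member share one carbon frame: the left-hand side of each is a four-membered carbon ring bearing a carbonyl group and two methyl groups, and the right-hand side of each is an open chain. In the ring as drawn, C8 and C2 share the double bond, and C7 carries the carbonyl oxygen. For both members, C7-C3 breaks. C7-C8 rises to a double bond. C2-C3 rises to a double bond. C8-C2 drops to a single bond. The one group changed is the halogen: chlorine in the chloro member, fluorine in the fluoro member. On the left-hand side it sits on C3, an atom of the bond C7-C3 that is lost. On the right-hand side it sits on C3 again, now an end of the new double bond C2-C3.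

Neither the kind of energy nor the medium changes: each number is an electronic reaction energy in the gas phase; reactants and products keep the structures optimised at B3LYP-D3(BJ)/def2-SVP, at whichever level their energy is computed; for both members the reaction energy is taken between the reactant and the product, each at its lowest located minimum, right-hand side less left-hand side; a difference of 1.0 kcal/mol or less is too close to call; above that, the lower reaction energy is the more negative or less positive one. The chloro member has a reaction energy of 3.1 kcal/mol at B3LYP-D3(BJ)/def2-SVP, the fluoro member one of 4.1 kcal/mol: a difference of 1.0 kcal/mol, too close to call. Taken at B3LYP-D3(BJ)/def2-TZVP, the reaction energy is 1.5 kcal/mol in the chloro member's case and 3.5 kcal/mol in the fluoro member's; the difference comes to 2.0 kcal/mol, and the lower value belongs to the chloro member. On paper, the fluoro member's reaction forwards and the chloro member's backwards add up to an exchange, whose energy is the fluoro member's reaction energy less the chloro member's. Between B3LYP-D3(BJ)/def2-SVP and B3LYP-D3(BJ)/def2-TZVP the shifts in reaction energy are -1.6 kcal/mol for the chloro member, -0.6 kcal/mol for the fluoro member; the difference was +1.0 kcal/mol and becomes +2.0 kcal/mol: a change of 1.0 kcal/mol. In this class, where 350 pairs of 307 reactions are counted, this change of level shifts a reaction energy by 1.9 kcal/mol and the difference within a pair by 0.7 kcal/mol, median sizes; in eight pairs out of ten the difference changes by at most 1.4 kcal/mol; for the 259 pairs that can be ranked at B3LYP-D3(BJ)/def2-SVP, the ranking at B3LYP-D3(BJ)/def2-TZVP is the same in 220, reversed in none and too close to call in 39; this pair is one of the pairs counted for the class. Looking ahead to the next pair of this class, take the difference at B3LYP-D3(BJ)/def2-TZVP to be its value at B3LYP-D3(BJ)/def2-SVP: within 1.4 kcal/mol of that value eight times out of ten; in 220 of the 259 ranked pairs the lower member stays the same; one reaction energy alone shifts by 1.9 kcal/mol in the median, at least double the 0.7 kcal/mol of a difference; agreement between the two settings is counted; the accuracy of either level is a separate matter. In this pair the difference changes by 1.0 kcal/mol, within the rule's 1.4 kcal/mol; at B3LYP-D3(BJ)/def2-SVP no lower member can be named, while at B3LYP-D3(BJ)/def2-TZVP the chloro member lies lower.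

How often such an estimate holds was counted on some computed cases of the class; for further cases it may hold less often.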